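`Fc1c(N2C(c3c(cccc3F)C2=O)=O)c(c(F)[c:8](c1)[NH:2][C:6]([c:1]1[o:5]cc[c:3]1C)=[O:7])F`

Begin beside the bond that moves. C6 holds the carbonyl oxygen O7 and the furan ring at C1, whose neighbour C3 carries a methyl group, while N2 holds H2 and a fluorinated aryl ring at C8. Here is the whole molecule: `Fc1c(N2C(c3c(cccc3F)C2=O)=O)c(c(F)[c:8](c1)[NH:2][C:6]([c:1]1[o:5]cc[c:3]1C)=[O:7])F`. The motion is a turn about the bond from carbon to nitrogen in an N-aryl amide. You can read the moving part straight off the drawing: it is C6-N2. The energies and structures were obtained with the neural network potential OrbMol v2.

The forecaster had the structures, the kind of step and a remark on the starting form, and no number. It reasoned that the lone pair on N2 flowed into the carbonyl, so turning C6-N2 meant breaking that conjugation. It judged that the fluorinated aryl ring competed for that pair, weakening the amide at the start and helping the twisted saddle, while the electron-rich furan fed the carbonyl and eased its demand on N2. Against this it weighed the extra stability of the start, with H2 pointing toward O5 and the nearby ortho fluorine, and an aryl ring hydrogen touching O7. For the end it pictured the aryl ring on the furan side and H2 beside O7, with those contacts lost, the rings twisted, the methyl on C3 limiting relaxation and, mistakenly, the dipoles of C6-O7 and N2-H2 less favourably aligned (with H2 beside O7 they partly oppose each other, which is the more favourable alignment), and it called that form clearly uphill. At the saddle, it reasoned, the lone pair had left the carbonyl and C6-N2 had stretched toward a single bond.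

How much does the turn cost? Barriers count from the starting minimum, as gas-phase electronic energy. The path crosses a saddle point 16.1 kcal/mol above the start. The path began from a single initial conformer. For the barrier the guess was 16.5 kcal/mol, 0.4 kcal/mol too high. The end lies 6.8 kcal/mol above the start, which leaves a return barrier of 9.3 kcal/mol. For the end minus the start the guess came to 5.5 kcal/mol, 1.3 kcal/mol too low. OrbMol v2 aims to copy ωB97M-V with def2-TZVPD.

What does the axis do? C6-N2 goes from 1.38 Å through 1.44 Å at the saddle to 1.38 Å. On the axis at the transition state the forecaster offered 1.43 Å, which is 0.01 Å too short. The angle sum at N2 goes from 360° in the first minimum to about 345° in the transition structure and to 359° in the second minimum. C6-O7 is 1.22 Å in the first minimum, 1.21 Å in the transition state and 1.21 Å in the second minimum.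

Which groups change sides? C8 and H2 trade places: C8 is on the side of O7 in the first minimum, H2 in the second minimum. The torsion angle O7-C6-N2-H2 is about 180° in the first minimum, 72° in the transition state and about 15° in the second minimum. The torsion angle O7-C6-N2-C8 is about 0° in the first minimum, -66° at the saddle point and about -155° in the second minimum. At the saddle point both groups on N2 lean toward O7, one on each face of the carbonyl plane. Just one of the two paths over the top was followed.

And what happens on the furan side? At the saddle point the contact H2···O5 measures 3.3 Å; it is 2.2 Å in the first minimum and 3.8 Å in the second minimum. C6-C1 passes from 1.47 Å through 1.45 Å in the transition structure to 1.47 Å. The tilt about C1-C6, counted from flat, moves from about 5° through about 0° at the saddle to about 30°.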